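The bonds to be made and broken can be read from `N#CC[C:7](CC#N)=[O+:6][O-:3].COC(C[OH:5])OC>>COC(C[O:5][C:7](CC#N)(CC#N)[O:6][OH:3])OC`: C7-O5 forms, O3-H5 forms and O5-H5 breaks. As drawn, from left to right, this step is an addition of the O-H bond of a single water or alcohol molecule across a carbonyl oxide, computed in the gas phase. Partner A is `N#CC[C:7](CC#N)=[O+:6][O-:3]`, which bears O3, O6 and C7, and partner B is `COC(C[OH:5])OC`, which bears H5 and O5.

In partner A, C7 carries two methylene arms, each ending in a cyano group, and a double bond to O6. O6 bears the positive formal charge, and O3, bonded to it, bears the negative one. In partner B, O5 is the oxygen of the hydroxyl group, on a methylene carbon whose neighbour carries two methoxy groups. In the product, C7-O6 drops to a single bond and the former H5 sits on O3.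

Several questions stay open from the drawing alone. Does H5 travel from O5 to O3 in the same event in which O5 reaches C7, or does the path stop at an intermediate? Where does H5 stand at the saddle point? Which partner gives electrons, and what does bending each one cost?

Does the path stop on the way? The path has a single stage. The saddle point carries a single imaginary frequency of 314i cm-1. Its optimised geometry has 2.02 Å for C7-O5 and 1.51 Å for O3-H5 and 1.06 Å for O5-H5 at the transition state. The two ends of the path supply the scale for these lengths: O5-H5 at 0.98 Å at the reactant end of the path, and then O3-H5 at 0.98 Å at the product end of the path and C7-O5 at 1.40 Å.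

A second ruler is needed. Charges are IAO charges and bond orders are Wiberg bond orders in the IAO basis, at B3LYP-D3(BJ)/def2-SVP. How far has each bond come, then? The saddle point has a C7-O5 bond order of 0.32 at the transition state, an O3-H5 bond order of 0.25 and an O5-H5 bond order of 0.63. And the bond between C7 and O6? Here the structure has a C7-O6 bond order of 1.38. On average the three forming and breaking bonds stand at 25% of their change in bond order, and the saddle point is early. Do the two bonds to H5 move as one? At the transition state, O3-H5 and O5-H5 are about equally far along, and along the path O3-H5 and O5-H5 change together.

Which way do electrons go? Partner B has given up 0.10 e of charge at the transition state, and partner A has taken up 0.10 e of charge at the transition state. How do the orbitals of the two partners line up? The gap from the HOMO of partner A to the LUMO of partner B at B3LYP-D3(BJ)/def2-SVP, 8.7 eV, is larger than the gap from the HOMO of partner B to the LUMO of partner A at B3LYP-D3(BJ)/def2-SVP, 4.0 eV.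

Now for the energies. What follows is enthalpy at ωB97M-V/def2-TZVP on geometries from B3LYP-D3(BJ)/def2-SVP in the gas phase, with each barrier counted from the complex of the two partners, wherever nothing else is named. What does the bending cost? The electronic distortion energy of partner A at B3LYP-D3(BJ)/def2-SVP in the gas phase, 19.1 kcal/mol, is larger than that of partner B, 9.3 kcal/mol. Once bent, the partners meet with an electronic interaction energy of -40.2 kcal/mol between the two distorted partners at the transition state at B3LYP-D3(BJ)/def2-SVP in the gas phase.

How high is the step itself? The calculation gives it a 5.0 kcal/mol barrier above the complex of the two partners, in enthalpy at ωB97M-V/def2-TZVP//B3LYP-D3(BJ)/def2-SVP in the gas phase. And where does it end? The path finishes with a -37.0 kcal/mol reaction energy between the minima at the two ends of the path, in enthalpy at ωB97M-V/def2-TZVP//B3LYP-D3(BJ)/def2-SVP in the gas phase.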